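`CC[C@:2]1(c2cccc(C#N)c2)[CH2:3][C:4](=O)[O:7]1`

Two bonds have to break here, C3-C2 and O7-C4, and no pair of atoms that starts unbonded ends up bonded: `CC[C@:2]1(c2cccc(C#N)c2)[CH2:3][C:4](=O)[O:7]1>>CC[C:2](c1cccc(C#N)c1)=[O:7].O=[C:4]=[CH2:3]`. As drawn, from left to right, this step is a [2+2] cycloreversion of a beta-lactone to a ketene and a carbonyl compound.

Left side first. The reactant is one molecule, a beta-lactone, with a four-membered ring of three carbons and one oxygen. Going round, the ring runs C2, C3, C4, O7, and O7 is bonded back to C2. C2 carries an ethyl group and a phenyl ring with a cyano group meta to the point of attachment, and it is a stereocentre with the configuration as drawn. C3 is a methylene carbon with two hydrogens. C4 is the lactone carbonyl carbon, with a double bond to its own oxygen outside the ring. O7 is the ring oxygen.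

Right side: two separate molecules. One is a ketone, with C2 as its carbonyl carbon, O7 as its carbonyl oxygen, and the ethyl group and the cyanophenyl ring on C2. The other is the ketene, the small unsubstituted one, with C3 as its methylene end and C4 as its middle carbon, double-bonded to C3 on one side and to oxygen on the other.

As drawn, C2-O7 rises to a double bond, and C3-C4 rises to a double bond. In the ketone, C2 carries three groups, and the stereocentre of the lactone is gone.

All energies are electronic energies in the gas phase; the two levels differ in how the energy is computed, not in the structures: the geometries are those of B3LYP-D3(BJ)/def2-SVP; reaction energies are differences between the separate, relaxed molecules of the two sides. From B3LYP-D3(BJ)/def2-SVP to B3LYP-D3(BJ)/def2-TZVP this step's reaction energy goes from 26.1 kcal/mol to 20.5 kcal/mol, a shift of -5.6 kcal/mol. In this class, with 167 steps counted, shifts run from -7.3 kcal/mol to -5.4 kcal/mol in eight cases of ten, with a median of -5.9 kcal/mol; this step is among those counted and lies inside that span. On a further step of the class, the estimate of the reaction energy at B3LYP-D3(BJ)/def2-TZVP is the value at B3LYP-D3(BJ)/def2-SVP less 5.9 kcal/mol, with a margin of 1.4 kcal/mol, that span's farthest reach from its median; the margin is on the shift between the two levels alone, not on how accurate either level is. For this step the rule yields 26.1 kcal/mol less 5.9 kcal/mol, that is 20.2 kcal/mol, where B3LYP-D3(BJ)/def2-TZVP gives 20.5 kcal/mol, a gap of 0.3 kcal/mol, inside the margin.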